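For the step `CC[C@]1(C)C[C@@H:8]2[CH:3]=[CH:7][C@H:9]1[C:2](=O)[O:4]2>>O=[C:2]=[O:4].CC[C@]1(C)C[CH:8]=[CH:3][CH:7]=[CH:9]1`, which bonds change, in what sequence, and how high is the barrier?

C9 carries the carbonyl carbon C2, the alkene carbon C7 and a quaternary carbon with an ethyl and a methyl group. C8 carries the ring oxygen O4, the alkene carbon C3 and a methylene group that links it to the quaternary carbon. C2 holds the carbonyl oxygen and is bonded to O4, so C2 and O4 form an ester bridge between C9 and C8. The reactant is a ring of six carbon atoms with this two-atom bridge across it. Comparing the two sides as drawn, C9-C2 and C8-O4 break, O4-C2 rises to a double bond, C7-C3 drops to a single bond, and C9-C7 and C3-C8 rise to double bonds. The step drawn here, read from left to right, is a retro-Diels-Alder loss of carbon dioxide from the bicyclic adduct of a 2-pyrone and an alkene.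

The forecaster reasoned that the allylic ester bond C8-O4 would be weaker than the carbon-carbon bond C9-C2. It expected C8-O4 to lengthen first and C9-C2 to follow. The forecaster reasoned that the loss of carbon dioxide and the formation of a conjugated diene would give a strong driving force, and it guessed the height of the barrier from that. The forecaster argued that both bonds would need stretching before the energy paid back, and it expected the transition state near the middle of the path. It concluded that the two staggered cleavages would run through a single transition state in one stage.

For the path itself, what follows is electronic energy at B3LYP-D3(BJ)/def2-SVP in the gas phase, with each barrier counted from the minimum at the reactant end of the path, wherever nothing else is named. By bond order is meant the Wiberg bond order in the IAO basis, by charge the IAO charge. On the oxygen side stands C8-O4, on the carbon side C9-C2. 3% of the way along the stretch of the path in which the bonds change, the electronic energy at B3LYP-D3(BJ)/def2-SVP in the gas phase lies 7.1 kcal/mol above the minimum at the reactant end of the path; C9-C2 measures 1.53 Å (bond order 0.92), C8-O4 measures 1.63 Å (0.80).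

Where does the transition state lie? The transition state lies at 50% of the stretch of the path in which the bonds change. The atoms to read at this point are again C9, C2, C8 and O4. 50% of the way along the stretch of the path in which the bonds change, the electronic energy at B3LYP-D3(BJ)/def2-SVP in the gas phase lies 29.9 kcal/mol above the minimum at the reactant end of the path; C9-C2 measures 1.76 Å (bond order 0.61), C8-O4 measures 2.20 Å (0.26).

How high is the barrier? The calculation finds a barrier that comes to 36.4 kcal/mol in electronic energy above the minimum at the reactant end of the path at ωB97M-V/def2-TZVP//B3LYP-D3(BJ)/def2-SVP in the gas phase. For the path itself it has a barrier that comes to 29.9 kcal/mol in electronic energy above the minimum at the reactant end of the path at B3LYP-D3(BJ)/def2-SVP in the gas phase. The blind forecast of 32.0 kcal/mol for the barrier in electronic energy above the minimum at the reactant end of the path at B3LYP-D3(BJ)/def2-SVP in the gas phase came out 2.1 kcal/mol too high.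

Do C9-C2 and C8-O4 change together or one after the other? The blind forecast that C8-O4 would change before C9-C2 along the path holds: along the path C9-C2 lags behind C8-O4. In numbers, C8-O4 has made half of its change by 36% of the stretch of the path in which the bonds change, and C9-C2 has made half of its change by 59% of that stretch. As for the place of the saddle point, the blind forecast that the transition state would be central holds: early or late is judged here by the bond orders: on average the two breaking bonds have come 53% of their way at the transition state (early under 40%, late over 60%), which makes it central; the place on the way, in per cent of the stretch, is a second measure. The blind forecast that the path would run in one stage holds: the path has a single stage.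

The point at 50% of the stretch of the path in which the bonds change is not the path's end: its energy stands 39.9 kcal/mol above the minimum at the product end of the path. The step has a reaction energy that comes to -10.0 kcal/mol in electronic energy between the minima at the two ends of the path at B3LYP-D3(BJ)/def2-SVP in the gas phase.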